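`C[c:7]1[n:1][cH:9][cH:8][o:6]1`

Both members are oxazoles, five-membered rings in which C7 lies between N1 and O6. The methyl member is `C[c:7]1[n:1][cH:9][cH:8][o:6]1` and the amino member is `N[c:7]1[n:1][cH:9][cH:8][o:6]1`. The one group that varies stands on C7. C7 itself forms and breaks nothing as drawn, but it is joined directly to O6, an atom that gives up a bond. In the step `C[c:7]1[n:1][cH:9][cH:8][o:6]1>>C[C:7]([N:1]=[C:9]=[CH2:8])=[O:6]` the hydrogen H9 moves between neighbouring ring carbons: C9-H9 breaks and C8-H9 forms. In the same step C8-O6 breaks, and the ring opens to a chain that carries a carbonyl group at C7 and cumulated double bonds from N1 through C9 to C8. The reacting atoms form a ring of six atoms at the transition state.

From the structures alone, the forecaster reasoned that the varied group could act only electronically, through C7 onto the departing oxygen. It reasoned that an amino group would push electron density into C7 and would spread the charge separation that should arise as the carbon-oxygen bond stretches. The methyl group was thought to offer only weak donation. The forecaster argued that the amino group should also stabilise the closed ring, and that this would consume part of the advantage. On balance it expected the amino member to open with the lower barrier, by a clear but limited margin.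

For the energies, what follows is electronic energy at ωB97M-V/def2-TZVP on geometries from B3LYP-D3(BJ)/def2-SVP in the gas phase wherever nothing else is named, with each barrier counted from the minimum at the reactant end of the path. On the order of the two barriers: the blind forecast that the amino member would have the lower barrier holds: the barrier in electronic energy above the minimum at the reactant end of the path at ωB97M-V/def2-TZVP//B3LYP-D3(BJ)/def2-SVP in the gas phase for the methyl member, 85.6 kcal/mol, is higher than that for the amino member, 74.2 kcal/mol. As for its size, the blind forecast of 3.0 kcal/mol for the gap by which the amino member would lie below the other, both barriers taken in electronic energy above the minimum at the reactant end of the path at ωB97M-V/def2-TZVP//B3LYP-D3(BJ)/def2-SVP in the gas phase, came out 8.4 kcal/mol too small. Taken from one member to the other, the barrier in electronic energy above the minimum at the reactant end of the path at ωB97M-V/def2-TZVP//B3LYP-D3(BJ)/def2-SVP in the gas phase of the amino member lies 11.4 kcal/mol below that of the methyl member.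

The varied group stands next to O6. The bond to ask about at once is C8-O6. For what comes next, charges are IAO charges and bond orders are Wiberg bond orders in the IAO basis, at B3LYP-D3(BJ)/def2-SVP. In the optimised structures, C8-O6 at the transition state of the methyl member, 2.82 Å, is shorter than that bond at the transition state of the amino member, 2.86 Å. Within each member the breaking ring bond can be set against the hydrogen shift: C8-O6 is further along than C8-H9 at the transition state of the methyl member, and at the transition state of the methyl member, C8-O6 is further along than C9-H9. For the other member, at the transition state of the amino member, C8-O6 is further along than C8-H9, and C8-O6 is further along than C9-H9 at the transition state of the amino member. Around the migrating hydrogen, the two members are about the same in the C8-H9 distance, the C9-H9 distance, the charge on H9, the charge on C9 and the charge on C8, all at the transition state. Along the path, the transition state is central in both members. At the far end of the step, the reaction energy in electronic energy between the minima at the two ends of the path at ωB97M-V/def2-TZVP//B3LYP-D3(BJ)/def2-SVP in the gas phase for the amino member, 12.1 kcal/mol, is lower than that for the methyl member, 23.6 kcal/mol. That leaves the oxygen next to the varied group, where the charge on O6 at the transition state of the amino member, -0.50 e, is more negative than that at the transition state of the methyl member, -0.43 e. Which charge on O6 goes with which barrier in this pair? In this pair the lower barrier in electronic energy above the minimum at the reactant end of the path at ωB97M-V/def2-TZVP//B3LYP-D3(BJ)/def2-SVP in the gas phase goes with the more negative charge on O6 at the transition state.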